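Straight off the drawing of `CC(=O)[C:5]#[N+:8][O-:4].Fc1ccc([C:2]#[CH:1])cc1>>CC(=O)[c:5]1[n:8][o:4][c:2](-c2ccc(F)cc2)[cH:1]1`: C5, the carbon of the nitrile oxide, bears an acetyl group, with the carbonyl carbon bonded directly to C5. C2, the inner alkyne carbon, bears a para-fluorophenyl ring. C1, the terminal alkyne carbon, bears one hydrogen. N8 has nothing on it beyond C5 and O4, and O4 has nothing beyond N8.

As drawn, from left to right, this step is a 1,3-dipolar cycloaddition of a nitrile oxide to an alkyne.

Left side, two molecules. `CC(=O)[C:5]#[N+:8][O-:4]` is acetyl nitrile oxide: C5 is triple-bonded to N8, N8 is singly bonded to O4, N8 has a formal plus charge and O4 a formal minus charge. `[CH:1]#[C:2]c1ccc(F)cc1` is para-fluorophenylacetylene, a terminal alkyne with the fluorine para to the alkyne on the benzene ring. Right side, one molecule: `CC(=O)[c:5]1[cH:1][c:2](-c2ccc(F)cc2)[o:4][n:8]1`, an isoxazole, a five-membered ring with its nitrogen and oxygen adjacent and no formal charges anywhere. Note for later: the ring runs O4, N8, C5, C1, C2 and back to O4.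

Two bonds form: C5-C1, joining the acetyl-bearing carbon to the hydrogen-bearing one, and O4-C2, joining the oxygen to the aryl-bearing carbon. No bond is gone outright on the product side. What goes is multiple-bond character, as drawn: C5-N8 is triple on the left and double in the ring, and C1-C2 is triple in the alkyne and double in the ring.

A reaction energy is the difference between the separate, relaxed molecules of the two sides; the geometries come from B3LYP-D3(BJ)/def2-SVP and stay the same at both levels; electronic energies in the gas phase are used throughout. This step's reaction energy is -85.8 kcal/mol at B3LYP-D3(BJ)/def2-SVP and -79.7 kcal/mol at B3LYP-D3(BJ)/def2-TZVP: the reaction energy shifts by +6.1 kcal/mol. Within the class, over 231 counted steps, the shift has its median at +6.5 kcal/mol; +5.4 kcal/mol to +7.7 kcal/mol holds eight of ten; among those counted, this step lies inside that span. On a further step of the class, its reaction energy at B3LYP-D3(BJ)/def2-SVP plus 6.5 kcal/mol stands for the one at B3LYP-D3(BJ)/def2-TZVP; 1.2 kcal/mol is the margin, that span's farthest reach from its median; such a margin covers the move from one level to the other and says nothing of the error left at the second. Applied to this step, the rule turns -85.8 kcal/mol into -79.3 kcal/mol (plus 6.5 kcal/mol); the value computed at B3LYP-D3(BJ)/def2-TZVP is -79.7 kcal/mol, a gap of 0.4 kcal/mol, inside the margin.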